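What did the forecaster have in hand? It could see the structures of the step, `c1(c2[c:9](nc(nc2[nH]c1CC)Sc1cccnc1)[Cl:6])Cl.C1C[NH:8]CC1>>c1ncccc1Sc1n[c:9](c2c([nH]c(c2Cl)CC)n1)[NH+:8]1CCCC1.[Cl-:6]`, along with the bonds that change, the level, the medium and what was asked. It could see no number of the calculation. In the drawing, C9 bears Cl6 and lies next to a ring nitrogen, while N8 is the nitrogen of the pyrrolidine ring and carries one hydrogen. C9-N8 forms and C9-Cl6 breaks. In the product, N8 keeps its hydrogen and bears a positive charge, and Cl6 stands apart as chloride. In kind, the step is an attack of a neutral amine at a heteroaryl carbon that carries chlorine.

What can be reasoned from that alone? The forecaster reasoned that nothing in the gas phase would stabilise the charge separation. It pictured a single concerted step and no stable addition intermediate. It concluded that the molecule itself would have to pay for the charge. The forecaster expected relief from the N8 hydrogen turning toward the leaving chloride and from negative charge spreading onto the pyrimidine nitrogens. It thought the ring nitrogens would activate C9. It expected the fused pyrrole ring to donate electrons into the pyrimidine and the ethyl group to strengthen that slightly. The forecaster weighed these against each other and put a figure on the barrier. It argued that the carbon-nitrogen bond would have to be largely formed before chloride could leave. It expected C9-N8 to be somewhat longer than a finished bond to an ammonium nitrogen. It expected C9-Cl6 to be clearly stretched.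

Any energy needs its footing stated. The measure is gas-phase electronic energy, from the partners' complex. OrbMol v2 (a neural network potential) produced energies and coordinates.

How high is the climb? The computation shows a barrier of 18.0 kcal/mol. The blind forecast of 31.0 kcal/mol for the barrier was 13.0 kcal/mol too high. What of the balance between reactants and products? Here the figure is a reaction energy that comes to 5.1 kcal/mol between the path's two minima, with the products together as an ion pair. A single arrangement and conformer of the partners was followed, and a lower one may exist.

How far have the two bonds changed at the saddle point? GFN2-xTB gave the Wiberg bond orders and the charges. The computed structure has a bond order of 0.55 for C9-N8 at the saddle and a bond order of 0.88 for C9-Cl6.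

Lengths need yardsticks, and the calculation supplies C9-Cl6 at 1.73 Å in the path's first minimum and C9-N8 at 1.48 Å at the end of the path. What of the new bond? The saddle point has C9-N8 at 1.76 Å at the saddle. The guess of 1.70 Å for C9-N8 ended up 0.06 Å too short. And the bond to chlorine? The same structure shows C9-Cl6 measuring 1.82 Å in the transition state. The forecast of 2.30 Å for C9-Cl6 was 0.48 Å too long. The potential stands in for ωB97M-V with def2-TZVPD. To match DFT on similar steps, the energy of the saddle point was lowered by three tenths of a kcal/mol.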